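`C[C:1](=[S:3])[O:5][c:2]1ccc(C2CC2)cc1>>C[C:1]([S:3][c:2]1ccc(C2CC2)cc1)=[O:5]`

`C[C:1](=[S:3])[O:5][c:2]1ccc(-c2ccccc2Cl)cc1>>C[C:1]([S:3][c:2]1ccc(-c2ccccc2Cl)cc1)=[O:5]`

As drawn, from left to right, either reaction is a 1,3 shift of an aryl group from oxygen to sulfur in O-aryl thiono compounds.

Same in the cyclopropyl member and the 2-chlorophenyl member: the reacting core. In each reactant, C1 carries a methyl group, a double bond to S3 and a single bond to O5. O5 is bonded to C2, a carbon of a benzene ring. The reactants are `C[C:1](=[S:3])[O:5][c:2]1ccc(C2CC2)cc1` for the cyclopropyl member and `C[C:1](=[S:3])[O:5][c:2]1ccc(-c2ccccc2Cl)cc1` for the 2-chlorophenyl member. The drawn change is also shared: C2-S3 forms and C2-O5 breaks. On the same drawing, O5-C1 rises to a double bond and C1-S3 drops to a single bond. The methyl group stays on C1 on both sides of the arrow.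

One group differs, and it sits on the ring carbon para to C2, three ring bonds away. That carbon gains and loses no bond, and it is not next to an atom that does. In the cyclopropyl member the group is a ring of three carbons, attached through one of them. In the 2-chlorophenyl member it is a second benzene ring, joined directly to the first, with a chlorine on the carbon next to the joining bond.

Each product is a thioester of acetic acid with the aryl group on sulfur: `CC(=O)Sc1ccc(C2CC2)cc1` from the cyclopropyl member and `CC(=O)Sc1ccc(-c2ccccc2Cl)cc1` from the 2-chlorophenyl member.

A barrier means, for both members, the height above the reactant at its lowest located minimum; the energies in both media rest on the geometries optimised in the gas phase; two barriers that lie 1.0 kcal/mol or less apart count as too close to call; all barriers here are electronic energies from one level, B3LYP-D3(BJ)/def2-SVP.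

For the cyclopropyl member the barrier in the gas phase is 42.7 kcal/mol, for the 2-chlorophenyl member it is 41.7 kcal/mol; with 1.0 kcal/mol between the two, the barriers are too close to call.

In a conductor-like polarizable continuum model of acetonitrile one finds a barrier of 42.9 kcal/mol for the cyclopropyl member and of 41.7 kcal/mol for the 2-chlorophenyl member: the 2-chlorophenyl member has the lower barrier, by 1.2 kcal/mol.

Set against the gas phase, the conductor-like model of acetonitrile moves the cyclopropyl member's barrier by +0.2 kcal/mol and the 2-chlorophenyl member's by 0.0 kcal/mol; the 2-chlorophenyl member's barrier less the cyclopropyl member's makes a gap of -1.0 kcal/mol before the change and of -1.2 kcal/mol after, a move of 0.2 kcal/mol.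

Among 43 counted pairs that 48 reactions of the class form, a gap moves by 0.1 kcal/mol in the median where a barrier moves by 0.3 kcal/mol (sizes alone), and by 0.4 kcal/mol or less in eight pairs of ten; among the 13 pairs with a called gap in the gas phase the order is the same in the conductor-like model of acetonitrile for 13, the other way round for none and too close to call for none; this pair is among those counted.

For a further pair of this class, the gap in the gas phase stands for the gap in the conductor-like model of acetonitrile, give or take 0.4 kcal/mol in eight cases of ten; against a gap's 0.1 kcal/mol, a barrier's own median move is 0.3 kcal/mol: twice as much or more; these numbers are on the change of medium alone, not on how true the continuum model is.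

This pair's gap moves by 0.2 kcal/mol, within the allowance of 0.4 kcal/mol; in the gas phase the two are too close to call; in the conductor-like model of acetonitrile the 2-chlorophenyl member has the lower barrier.

How often such an estimate holds was counted on some computed cases of the class; for further cases it may hold less often.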